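In `CCC(=O)[N-:4][N+:1](C)=[CH2:7].[CH:5]#[CH:3]>>CCC(=O)[N:4]1[N:1](C)[CH2:7][CH:5]=[CH:3]1` the bonds to be made are C7-C5 and N4-C3. As drawn, from left to right, this step is a 1,3-dipolar cycloaddition of an azomethine imine to an alkyne. The azomethine imine is an open chain of three atoms, C7, N1 and N4. C7 is a methylene end, joined by a double bond to N1. N1 carries a methyl group and the formal positive charge. N4 carries the formal negative charge and a propanoyl group, whose carbonyl carbon is bonded directly to N4. The alkyne is ethyne: C5 and C3 are joined by a triple bond, and each bears one hydrogen. The methylene end C7 attaches to C5, and N4 attaches to C3. C7-N1 drops to a single bond, and C5-C3 drops to a double bond. The product `CCC(=O)[N:4]1[CH:3]=[CH:5][CH2:7][N:1]1C` has a new five-membered ring of N4, N1, C7, C5 and C3 and carries no formal charges. In that ring C7 is a saturated carbon with two hydrogens, while C5 and C3 are alkene carbons with one hydrogen each. Gas phase, electronic energies, barriers from the separated molecules; the geometries come from B3LYP-D3(BJ)/def2-SVP. Between B3LYP-D3(BJ)/def2-SVP and B3LYP-D3(BJ)/def2-TZVP this step's barrier moves by +2.6 kcal/mol: from 7.8 kcal/mol to 10.4 kcal/mol. Among the 54 steps of its class computed alike the median move is +3.3 kcal/mol; between +2.9 kcal/mol and +4.3 kcal/mol lie eight of ten: this step lies under the lower end of that span. For a next step of this class computed alike, add the class's median to its barrier at B3LYP-D3(BJ)/def2-SVP and allow 1.0 kcal/mol either way for the barrier at B3LYP-D3(BJ)/def2-TZVP: it held in eight of ten or more of these steps. Left as it stands, this step's 7.8 kcal/mol at B3LYP-D3(BJ)/def2-SVP lies 2.6 kcal/mol from its barrier at B3LYP-D3(BJ)/def2-TZVP; adding the median gives 11.1 kcal/mol and leaves 0.7 kcal/mol: within the allowance; the allowance is the greater distance from the median to an end of the span, so a step past the end nearer the median may still lie within it. This step is one of the 54 steps counted.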